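Question: for the step `CCC(=O)[C:6]1=[CH:4][S:9][C@H:5]1C>>CCC(=O)/[C:6]([CH:4]=[S:9])=[CH:5]\C`, how high is the barrier at each level of theory, and how far does each value lie from the one at the level of the geometry?

Answer: S9-C5 is the one bond that has to break, and the drawing shows no new connection between atoms that were apart. The ring of the reactant has four members, C4, C6, C5 and S9, with a double bond between C4 and C6. C6 carries the ketone side chain, and C5 carries a methyl group and a hydrogen. Once S9-C5 breaks, the ring is gone and the atoms S9, C4, C6 and C5 stand in an open chain. In the drawn product S9-C4 rises to a double bond, C6-C5 rises to a double bond and C4-C6 drops to a single bond. The step drawn here, read from left to right, is a four-electron ring opening of a 2H-thiete.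

The saddle point and the minima on both sides were optimised at B3LYP-D3(BJ)/def2-SVP in the gas phase, and every other level in this answer is a single point on those geometries. How high does the saddle point stand at the geometry's own level? What do the single points give for it, and what for the two ends of the step? How far does each single-point barrier lie from the value at the geometry's own level? Unless the sentence names something else, read every energy as electronic energy at B3LYP-D3(BJ)/def2-SVP in the gas phase and every barrier as measured from the reactant at its lowest located minimum.

The geometry's own level yields a 20.3 kcal/mol barrier at B3LYP-D3(BJ)/def2-SVP in the gas phase, in electronic energy, above the reactant at its lowest located minimum. The first single point brings a 20.4 kcal/mol barrier at B3LYP/6-31G(d)//B3LYP-D3(BJ)/def2-SVP in the gas phase, in electronic energy, above the reactant at its lowest located minimum. A second functional opens with a 26.0 kcal/mol barrier at M06-2X/6-31G(d)//B3LYP-D3(BJ)/def2-SVP in the gas phase, in electronic energy, above the reactant at its lowest located minimum. Its second basis set yields a 25.9 kcal/mol barrier at M06-2X/6-311+G(d,p)//B3LYP-D3(BJ)/def2-SVP in the gas phase, in electronic energy, above the reactant at its lowest located minimum. Its third basis set brings a 26.9 kcal/mol barrier at M06-2X/def2-TZVP//B3LYP-D3(BJ)/def2-SVP in the gas phase, in electronic energy, above the reactant at its lowest located minimum. The last functional in the series comes to a 26.6 kcal/mol barrier at ωB97M-V/def2-TZVP//B3LYP-D3(BJ)/def2-SVP in the gas phase, in electronic energy, above the reactant at its lowest located minimum.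

Now the two ends of the step, which hold the same atoms joined in different ways. The geometry's own level yields a -0.6 kcal/mol reaction energy at B3LYP-D3(BJ)/def2-SVP in the gas phase, in electronic energy, between the reactant and the product, each at its lowest located minimum. The first single point brings a -0.4 kcal/mol reaction energy at B3LYP/6-31G(d)//B3LYP-D3(BJ)/def2-SVP in the gas phase, in electronic energy, between the reactant and the product, each at its lowest located minimum. The second functional opens with a 2.2 kcal/mol reaction energy at M06-2X/6-31G(d)//B3LYP-D3(BJ)/def2-SVP in the gas phase, in electronic energy, between the reactant and the product, each at its lowest located minimum. Its second basis set yields a 1.7 kcal/mol reaction energy at M06-2X/6-311+G(d,p)//B3LYP-D3(BJ)/def2-SVP in the gas phase, in electronic energy, between the reactant and the product, each at its lowest located minimum. Its third basis set brings a 2.5 kcal/mol reaction energy at M06-2X/def2-TZVP//B3LYP-D3(BJ)/def2-SVP in the gas phase, in electronic energy, between the reactant and the product, each at its lowest located minimum. The last functional in the series comes to a 3.2 kcal/mol reaction energy at ωB97M-V/def2-TZVP//B3LYP-D3(BJ)/def2-SVP in the gas phase, in electronic energy, between the reactant and the product, each at its lowest located minimum.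

There remain the shifts of the barrier against the geometry's own level, taken in the order used above. Starting with the first single point, in electronic energy in the gas phase, the change from B3LYP-D3(BJ)/def2-SVP to B3LYP/6-31G(d)//B3LYP-D3(BJ)/def2-SVP moves the barrier, counted from the reactant at its lowest located minimum, by 0.1 kcal/mol: the two values count as about the same. For the second functional, in electronic energy in the gas phase, the change from B3LYP-D3(BJ)/def2-SVP to M06-2X/6-31G(d)//B3LYP-D3(BJ)/def2-SVP raises the barrier, counted from the reactant at its lowest located minimum, by 5.7 kcal/mol. With its second basis set, in electronic energy in the gas phase, the change from B3LYP-D3(BJ)/def2-SVP to M06-2X/6-311+G(d,p)//B3LYP-D3(BJ)/def2-SVP raises the barrier, counted from the reactant at its lowest located minimum, by 5.6 kcal/mol. With its third basis set, in electronic energy in the gas phase, the change from B3LYP-D3(BJ)/def2-SVP to M06-2X/def2-TZVP//B3LYP-D3(BJ)/def2-SVP raises the barrier, counted from the reactant at its lowest located minimum, by 6.6 kcal/mol. For the last functional in the series, in electronic energy in the gas phase, the change from B3LYP-D3(BJ)/def2-SVP to ωB97M-V/def2-TZVP//B3LYP-D3(BJ)/def2-SVP raises the barrier, counted from the reactant at its lowest located minimum, by 6.3 kcal/mol.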